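`C[C@@H:6]1[CH:2]=[C:3](c2ccccn2)[CH2:9][C:5]1=[O:4]`

The bonds that have to be made and broken, C6-C5, C9-C5, C6-C2, C3-C9, C5-O4 and C2-C3, are named by the atom labels of the reaction `C[C@@H:6]1[CH:2]=[C:3](c2ccccn2)[CH2:9][C:5]1=[O:4]>>C/[CH:6]=[CH:2]\[C:3](c1ccccn1)=[CH2:9].[C-:5]#[O+:4]`. As drawn, from left to right, this step is a cheletropic loss of carbon monoxide from a cyclic ketone to a diene.

The reactant is a cyclopentenone, a five-membered carbocycle whose ring runs from C5 through C6, C2, C3 and C9 back to C5. C5 is the carbonyl carbon and carries O4 by a double bond. On one side of it stands C6, a stereocentre bearing a methyl group and one hydrogen; on the other side stands C9, a methylene carbon. C2 and C3 are joined by the ring's carbon-carbon double bond. C2 bears one hydrogen, and C3 bears a pyridine ring, attached through the carbon next to the pyridine nitrogen.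

Two single bonds are lost, both at C5: C6-C5 breaks and C9-C5 breaks. The carbonyl carbon leaves the ring with O4 on it, and C5-O4 is drawn as a triple bond in carbon monoxide, with a formal negative charge on C5 and a formal positive charge on O4. In the open-chain diene, C6-C2 rises to a double bond, C3-C9 rises to a double bond and C2-C3 drops to a single bond. C6 now bears the methyl group and one hydrogen and is no longer a stereocentre, C9 is a methylene end, and the pyridine ring stays on C3. The C6-C2 double bond is drawn with the Z configuration.

Counted from the reactant at its lowest located minimum: electronic energies, gas phase, geometries from B3LYP-D3(BJ)/def2-SVP throughout. At M06-2X/def2-TZVP this step's barrier is 58.2 kcal/mol, at ωB97M-V/def2-TZVP 60.5 kcal/mol: a move by +2.3 kcal/mol. Eight of ten of the 378 steps of its class computed alike show a move between +2.0 kcal/mol and +2.7 kcal/mol, with a median of +2.4 kcal/mol: this step lies inside that span. Add the class's median to a barrier at M06-2X/def2-TZVP: in eight of ten or more of these steps the sum lay within 0.4 kcal/mol of the barrier at ωB97M-V/def2-TZVP; on a next step of the class allow for as much. On this step itself 58.2 kcal/mol with the median added gives 60.6 kcal/mol, 0.1 kcal/mol from the 60.5 kcal/mol at ωB97M-V/def2-TZVP: within that allowance.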